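The step as drawn is `COC(OC)[C-:7]([N+:4]#[C:2]C)[C:8](C)=[O:5]>>COC(OC)[c:7]1[n:4][c:2](C)[o:5][c:8]1C`.

The step drawn here, read from left to right, is a ring closure of a C-acyl nitrile ylide to an oxazole.

What sits on the reacting atoms? In the reactant `C[C:2]#[N+:4][C-:7]([C:8](C)=[O:5])C(OC)OC`, C2 carries a methyl group and a triple bond to N4, and N4 bears the formal positive charge. C7, bonded to N4, bears the formal negative charge and holds a dimethoxymethyl group, whose central carbon has two methoxy groups. C8, the other neighbour of C7, carries a methyl group and a double bond to O5.

Which bonds change? C2-O5 forms, joining the carbonyl oxygen to the methyl-bearing end of the triple bond. C8-O5 drops to a single bond. C7-C8 rises to a double bond. The triple bond C2-N4 becomes a double bond.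

What comes out? The product `COC(OC)[c:7]1[n:4][c:2](C)[o:5][c:8]1C` is a five-membered ring, read round as C7, N4, C2, O5 and C8, and it carries no formal charge.

Nothing was optimised in a solvent model: the gas-phase geometries are kept, and the energy in such a model is computed on them as they are; the zero of every barrier is the reactant at its lowest located minimum; every barrier here is an electronic energy at B3LYP-D3(BJ)/def2-SVP.

The barrier of this step is 2.7 kcal/mol in the gas phase, 3.3 kcal/mol in a conductor-like polarizable continuum model of toluene; that makes a shift of +0.6 kcal/mol.

In the class as counted, 38 steps, the shifts centre on a median of +0.6 kcal/mol, with eight of ten inside +0.3 kcal/mol to +0.9 kcal/mol; this step, itself counted, lies within that span.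

Where a further step of this class comes in, to get the barrier in the conductor-like model of toluene, add 0.6 kcal/mol to the one in the gas phase; the margin that goes with the estimate is 0.3 kcal/mol, the span's greatest distance from the median; that margin is on the change of medium alone.

For the step at hand, 2.7 kcal/mol plus 0.6 kcal/mol gives 3.3 kcal/mol, the very value computed in the conductor-like model of toluene, to the tenth; the barrier in the gas phase, left as it is, lies 0.6 kcal/mol from the value computed in the conductor-like model of toluene.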